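`[Rh+2:4]<-1<-2<-3<-4(<-[n:5]5c(cc(c6cnn(Cc7ccncc7)c56)C(=O)O)-c5[cH:1]c(O)ccc5)([O:6]C(=[O:2])C(C)(C)C)<-[cH]5[cH]4[cH]1[cH]3[cH-]25`

The organic partner is a pyridine ring fused to a pyrazole, attached to Rh4 through the ring nitrogen N5. That pyridine carries a carboxylic acid and, next to N5, a hydroxyphenyl group, while a pyrazole nitrogen carries a pyridinylmethyl group. Here is the step: `[Rh+2:4]<-1<-2<-3<-4(<-[n:5]5c(cc(c6cnn(Cc7ccncc7)c56)C(=O)O)-c5[cH:1]c(O)ccc5)([O:6]C(=[O:2])C(C)(C)C)<-[cH]5[cH]4[cH]1[cH]3[cH-]25>>[Rh+2:4]<-1<-2<-3<-45(<-[n:5]6c7n(ncc7c(C(=O)O)cc6-c6[c:1]5c(O)ccc6)Cc5ccncc5)(<-[O:6]=C([OH:2])C(C)(C)C)<-[cH-]5[cH]1[cH]2[cH]3[cH]45`.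

OrbMol v2 (a neural network potential) provided energies and geometries. In the starting complex Rh4 holds cyclopentadienyl and pivalate. The change drawn is a metalation of an aromatic carbon by rhodium, with the proton passed to a bound carboxylate. In the drawing Rh4-C1 and H1-O2 form while C1-H1 breaks. C1 is the phenyl carbon between the hydroxyl-bearing carbon and the carbon joined to the pyridine. O2 is the carbonyl oxygen of the pivalate, and O6 is its other oxygen, attached to Rh4. In the end drawing, a metallacycle closes through Rh4, N5 and C1, and the pivalic acid stays on Rh4 through O6.

Is C1 already near the metal when the step begins? The drawing leaves it out, but at the start C1 is in contact with Rh4. What does the barrier leave out? Opening the carboxylate chelate comes before this step and is not in the barrier. And what is the overall charge? The whole bears one positive charge overall, with no counterion.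

How does the new bond build up? Rh4-C1 runs from 2.41 Å through 2.18 Å in the transition structure to 2.02 Å. And the moving hydrogen? C1-H1 goes from 1.09 Å before the step to 1.24 Å at the saddle, and at the saddle point H1-O2 is 1.42 Å, after the step 0.98 Å. The angle C1-H1-O2 measures 173° in the transition state. Does the nitrogen hold on meanwhile? At the saddle point Rh4-N5 comes to 2.13 Å; it is 2.13 Å before the step and 2.12 Å after the step. What about O6? Rh4-O6 moves from 2.02 Å before the step to 2.07 Å at the saddle point and to 2.14 Å after the step. The angle N5-Rh4-C1 is 77° in the transition state and 78° after the step, and at the saddle point the angle O6-Rh4-C1 comes to 95°.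

Now the energies. OrbMol v2 was fitted to ωB97M-V/def2-TZVPD, and a small network trained at this level on like steps corrected the electronic energies. The electronic energies contain no zero-point energy, and a hydrogen moves in this step. The scale is gas-phase electronic energy, from the first minimum. The path climbs to a saddle point 3.4 kcal/mol above the start. One starting conformer stands behind the barrier. The second minimum sits 17.9 kcal/mol below the first, which leaves a barrier that comes to 21.3 kcal/mol for the way back.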